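`COC[CH2:1][CH2:6][Se@@:3](C)=[O:2]`

A methyl group, a doubly bonded oxygen O2 and a carbon chain sit on the selenium atom Se3, and a methoxymethyl group sits on C1, the carbon next to C6 that carries Se3: `COC[CH2:1][CH2:6][Se@@:3](C)=[O:2]>>COC[CH:1]=[CH2:6].C[Se:3][OH:2]`. As drawn, from left to right, this step is a selenoxide syn elimination.

What is the molecule on the left? It is `COC[CH2:1][CH2:6][Se@@:3](C)=[O:2]`, a neutral molecule with no formal charge drawn on Se3 or O2. Its chain runs from Se3 through the methylene carbon C6 and the methylene carbon C1 to a third methylene carbon, which holds the ether oxygen and its methyl group. Se3 is drawn as a stereocentre. C6 bears two hydrogens, neither of them labelled; C1 bears two as well, and one of them is H1.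

How are H1 and O2 linked in the drawing? They share no bond: the path of bonds from H1 to O2 runs through C1, C6 and Se3.

Which bonds change at the carbon atoms? H1-C1 breaks and C6-Se3 breaks, and C1-C6 rises to a double bond. The carbon product is `[CH2:6]=[CH:1]COC`: C1 keeps the methoxymethyl group and now bears one hydrogen, and C6 is a methylene end.

Which bonds change at selenium and oxygen? H1-O2 forms, and Se3-O2 drops to a single bond. The selenium product is `C[Se:3][OH:2]`: Se3 now bears its methyl group and O2, and O2 bears the former H1.

How many molecules stand on each side? One stands on the left and two on the right.

What do the reacting atoms make up at the saddle point? C1, C6, Se3, O2 and H1 stand there in a ring of five atoms.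

Both barriers count from the reactant at its lowest located minimum, at B3LYP-D3(BJ)/def2-SVP, with geometries and harmonic frequencies of that level, as an ideal gas at 298.15 K and 1 atm; in this class one molecule passes through the saddle point. The Gibbs free energy of activation is the electronic barrier plus the changes in zero-point energy and thermal enthalpy, plus the entropy term, which is minus the temperature times the change in entropy. A correction of -4.2 kcal/mol leads from 20.7 kcal/mol in electronic energy to 16.5 kcal/mol in free energy. By itself the entropy term is -0.3 kcal/mol: on one molecule's way to the saddle point, translation and nearly all rotation stay as they were. Over 69 counted reactions of the class: a median of -3.6 kcal/mol, -4.3 kcal/mol to -3.0 kcal/mol for four in five; here it lies inside that range. What to try on a further reaction of the class: take off 3.6 kcal/mol, allow a margin of 0.7 kcal/mol; at least four cases in five stayed inside that. 20.7 kcal/mol less 3.6 kcal/mol leaves 17.1 kcal/mol; computed: 16.5 kcal/mol; the gap, 0.6 kcal/mol, lies inside the margin.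

How often such an estimate holds was counted on some computed cases of the class; for further cases it may hold less often.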